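What does this step do to its atoms, and what barrier does it carry? In `CCC(=O)[c:2]1[n:11][n:4][cH:10][n:5][n:3]1.[CH:6]#[CH:1]>>CCC(=O)[C@@:2]12[N:11]=[N:4][C@@H:10]([N:5]=[N:3]1)[CH:1]=[CH:6]2`, ring carbon C2 carries a propanoyl group, bonded through its carbonyl carbon, and ring carbon C10, across the ring from it, carries a hydrogen. The step drawn here, read from left to right, is a Diels-Alder reaction of an azine with an alkyne. The ring of `CCC(=O)[c:2]1[n:11][n:4][cH:10][n:5][n:3]1` has six atoms, four nitrogens and two carbons: C2 lies between N3 and N11, C10 between N4 and N5, with N3 bonded to N5 and N11 bonded to N4. The other molecule, `[CH:6]#[CH:1]`, is ethyne, with C1 and C6 joined by a triple bond and one hydrogen on each. Two bonds form, C2-C6 and C10-C1. The C6-C1 bond drops to a double bond. In the ring, C2-N3, C2-N11, N5-C10 and N4-C10 each drop to a single bond, and N3-N5 and N11-N4 each rise to a double bond. In the product `CCC(=O)[C@:2]12[CH:6]=[CH:1][C@H:10]([N:5]=[N:3]1)[N:4]=[N:11]2`, C2 and C10 are the bridgehead carbons of a bicycle with three two-atom bridges, and each bears four single bonds. One level throughout, B3LYP-D3(BJ)/def2-SVP, geometries and harmonic frequencies included; 298.15 K, ideal gases at 1 atm each; in this class two molecules meet at the saddle point; each barrier is taken from the separated molecules. The Gibbs free energy of activation is the electronic barrier plus the changes in zero-point energy and thermal enthalpy, plus the entropy term, which is minus the temperature times the change in entropy. For this step the calculation gives 10.0 kcal/mol in electronic energy and 21.8 kcal/mol in free energy: its correction is +11.8 kcal/mol. +11.8 kcal/mol is the entropy term by itself: where two molecules moved and turned freely, one unit does so at the saddle point, and the rest has become vibration. With 182 of the class's steps counted the median correction is +14.5 kcal/mol; four in five range from +12.5 kcal/mol to +16.4 kcal/mol; the step told here lies under that range. Adding 14.5 kcal/mol to the electronic barrier of each of these steps gave the one in free energy to within 2.0 kcal/mol in at least four cases in five: the margin to keep. 10.0 kcal/mol plus 14.5 kcal/mol makes 24.5 kcal/mol; computed: 21.8 kcal/mol; the gap, 2.7 kcal/mol, lies outside the margin.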